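`CS[C@@]1(C)C[C@H:9]2[CH:4]=[CH:5][C@@H:6]1[N:3]=[N:2]2`

The bridgehead carbon C6 is bonded to a ring carbon that bears a methyl group and a methylthio group, and the bridgehead carbon C9 is bonded to a ring methylene group. Each bridgehead carbon also carries one hydrogen. The step as drawn is `CS[C@@]1(C)C[C@H:9]2[CH:4]=[CH:5][C@@H:6]1[N:3]=[N:2]2>>CS[C@@]1(C)C[CH:9]=[CH:4][CH:5]=[CH:6]1.[N:2]#[N:3]`.

As drawn, from left to right, this step is a retro-Diels-Alder loss of dinitrogen from the bridged adduct of an azine and an alkene or allene.

What is the starting molecule? It is a bicycle built on a six-membered carbon ring that holds the double bond C5-C4. A bridge of two nitrogen atoms links C6 and C9 across this ring: N3 sits on C6, N2 sits on C9, and a double bond joins N2 and N3.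

Which bonds change? Two bonds break, C9-N2 and N3-C6. C5-C4 drops to a single bond. C9-C4 rises to a double bond, and so does C6-C5.

What comes out? The two nitrogen atoms leave as `[N:2]#[N:3]`, with a triple bond between N2 and N3. The carbon product is the monocyclic diene `CS[C@]1(C)[CH:6]=[CH:5][CH:4]=[CH:9]C1`, in which C9 and C6 each bear a ring double bond in place of nitrogen.

Both barriers start from the reactant at its lowest located minimum; B3LYP-D3(BJ)/def2-SVP, gas phase, is the level of geometries, harmonic frequencies and energies alike; in this class one molecule passes through the saddle point.

The zero-point energy is the vibrational energy left at absolute zero; the saddle point's share less the starting point's is added to the electronic barrier.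

A correction of -1.6 kcal/mol leads from this step's barrier of 6.0 kcal/mol in electronic energy to 4.4 kcal/mol with zero-point energy.

562 of this class's steps give a median correction of -1.9 kcal/mol; their middle four fifths span -2.0 kcal/mol to -1.7 kcal/mol; the step told here lies over that range.

With only the electronic barrier of a further step in hand: take off 1.9 kcal/mol, keep 0.2 kcal/mol as margin; at least four of five counted steps lay inside.

The rule's answer for this step is 4.1 kcal/mol, the calculated barrier 4.4 kcal/mol; they part by 0.3 kcal/mol: outside the margin.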